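Student: If I quote a barrier for this rearrangement, how much does the number depend on the level I name with it?

Tutor: Begin with the bonds. In `C[Si](C)(C)C/[CH:3]=[CH:7]/[CH2:1][O:6][CH:4]=[CH2:9]` one bond has to be made and one has to be given up: C9-C3 forms, and O6-C1 breaks. The other four bonds of the chain change their order. C4-O6 rises to a double bond, and C1-C7 rises to a double bond. C9-C4 drops to a single bond, and C7-C3 drops to a single bond. What comes out is the aldehyde `C[Si](C)(C)C[C@H:3]([CH2:9][CH:4]=[O:6])[CH:7]=[CH2:1]`, with the trimethylsilyl-bearing methylene group still attached to C3, which is now a stereocentre. At the saddle point the reacting atoms form a ring of six atoms, in a chair shape.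

Now we need an energy, and with it a convention: energies are given in electronic energy at B3LYP-D3(BJ)/def2-SVP in the gas phase, unless something else is named, and a barrier is counted from the reactant at its lowest located minimum. The saddle point and the minima on both sides were optimised there, and every other level is a single point on those structures. How high is the barrier at the geometry's own level? The optimised structures yield a barrier of 27.4 kcal/mol in electronic energy above the reactant at its lowest located minimum at B3LYP-D3(BJ)/def2-SVP in the gas phase. For the two sides of the step the calculation finds a reaction energy of -12.4 kcal/mol in electronic energy between the separate, relaxed molecules of the two sides at B3LYP-D3(BJ)/def2-SVP in the gas phase.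

What happens to the number when the name of the level changes? Take the level with the same basis set and the plain hybrid name: it has a barrier of 31.1 kcal/mol in electronic energy above the reactant at its lowest located minimum at B3LYP/def2-SVP//B3LYP-D3(BJ)/def2-SVP in the gas phase. As for the shift, going from B3LYP-D3(BJ)/def2-SVP to B3LYP/def2-SVP//B3LYP-D3(BJ)/def2-SVP, in electronic energy in the gas phase, raises the barrier, counted from the reactant at its lowest located minimum, by 3.7 kcal/mol.

Next, keep the functional of the geometry and change the basis set. One such single point comes out as a barrier of 25.6 kcal/mol in electronic energy above the reactant at its lowest located minimum at B3LYP-D3(BJ)/6-31G(d)//B3LYP-D3(BJ)/def2-SVP in the gas phase. Here going from B3LYP-D3(BJ)/def2-SVP to B3LYP-D3(BJ)/6-31G(d)//B3LYP-D3(BJ)/def2-SVP, in electronic energy in the gas phase, lowers the barrier, counted from the reactant at its lowest located minimum, by 1.9 kcal/mol. The triple-zeta set leads to a barrier of 25.9 kcal/mol in electronic energy above the reactant at its lowest located minimum at B3LYP-D3(BJ)/def2-TZVP//B3LYP-D3(BJ)/def2-SVP in the gas phase. For this level, going from B3LYP-D3(BJ)/def2-SVP to B3LYP-D3(BJ)/def2-TZVP//B3LYP-D3(BJ)/def2-SVP, in electronic energy in the gas phase, lowers the barrier, counted from the reactant at its lowest located minimum, by 1.5 kcal/mol.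

Two further names remain, and what do they do to the number you quote? With one of them, going from B3LYP-D3(BJ)/def2-SVP to M06-2X/def2-TZVP//B3LYP-D3(BJ)/def2-SVP, in electronic energy in the gas phase, raises the barrier, counted from the reactant at its lowest located minimum, by 6.3 kcal/mol. With the other, going from B3LYP-D3(BJ)/def2-SVP to ωB97X-D/def2-SVP//B3LYP-D3(BJ)/def2-SVP, in electronic energy in the gas phase, raises the barrier, counted from the reactant at its lowest located minimum, by 6.9 kcal/mol.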